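On seeing `[cH:7]1[cH:4][n:6][n:9][cH:11][n:5]1.CCS[CH:1]=[CH2:3]>>CCS[C@@H:1]1[C@@H:11]2[N:9]=[N:6][C@@H:4]([CH:7]=[N:5]2)[CH2:3]1` the forecaster reasoned that the ring with its three nitrogens would act as the electron-poor four-atom part and the alkene with its sulfur as the electron-rich two-carbon part. The step drawn here, read from left to right, is a Diels-Alder reaction of an azine with an alkene or allene. Partner A is `[cH:7]1[cH:4][n:6][n:9][cH:11][n:5]1`, which bears C4, N5, N6, C7, N9 and C11, and partner B is `[CH2:3]=[CH:1]SCC`, which bears C1 and C3.

Start with what the drawing gives. Two bonds form, C4-C3 and C11-C1. In the ring, C11 stands between N9 and N5, and C4 stands between N6 and C7. In the alkene, C1 carries the ethylthio group and C3 is a plain methylene end. In the drawn product C4 and C11 are bridged three ways: by the pair N6 and N9, by the pair C7 and N5, and by the pair C3 and C1. N6-N9 rises to a double bond, C7-N5 rises to a double bond as well, and C3-C1 drops to a single bond.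

The forecaster argued that the sulfur on C1 would push electron density onto C3 and make it the nucleophilic end of the alkene. It reasoned that C11 would be the most electron-poor ring carbon as the one between two nitrogens, and that C4 would be less so. The forecaster concluded that joining C3 to C4 would leave the best donor-acceptor pairing unused. It expected C4-C3 to be the shorter of the two new bonds at the transition state. It expected C11-C1 to be clearly longer, with C1 the weaker nucleophile of the two alkene carbons and burdened by the ethylthio group. The forecaster reasoned that the ring would have to give up its delocalization on the way up. It expected this orientation to be the less favourable one and to cost somewhat more than the other orientation. One bond advanced and the other still long should put the transition state roughly midway along the path.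

Now to the calculation, and to the shape of the path. The path runs in one stage. The optimised saddle point has C4-C3 measuring 2.02 Å at the transition state. The forecast of 2.15 Å for C4-C3 is 0.13 Å longer than the calculated value and counts as a hit. The second new bond comes in with C11-C1 measuring 2.24 Å. The forecast of 2.55 Å for C11-C1 is 0.31 Å longer than the calculated value. The finished ring system has C4-C3 measuring 1.56 Å at the product end of the path and C11-C1 measuring 1.57 Å.

How far have the bonds changed by the saddle point? By bond order is meant the Wiberg bond order in the IAO basis, by charge the IAO charge, at B3LYP-D3(BJ)/def2-SVP. The new bonds carry a bond order of 0.49 for C4-C3 at the transition state and a bond order of 0.33 for C11-C1. Inside the ring there are a bond order of 1.63 for N6-N9 and a bond order of 1.62 for C7-N5. The alkene carbons of partner B keep a bond order of 1.41 for C3-C1. C4-C3 stands at 51% of its change in bond order, and C11-C1 stands at 36% of its change in bond order. On average the two forming bonds stand at 43% of their change in bond order. As for the place of the saddle point along the path, the blind forecast that the transition state would be central holds: the saddle point is central.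

Next, the traffic of electrons between the two molecules. Here partner B has given up 0.14 e of charge at the transition state, and partner A has taken up 0.14 e of charge at the transition state. Partner B brings the HOMO of partner B at -5.8 eV at B3LYP-D3(BJ)/def2-SVP, and partner A brings the LUMO of partner A at -2.3 eV at B3LYP-D3(BJ)/def2-SVP. The gap from the HOMO of partner B to the LUMO of partner A at B3LYP-D3(BJ)/def2-SVP, 3.6 eV, is smaller than the gap from the HOMO of partner A to the LUMO of partner B at B3LYP-D3(BJ)/def2-SVP, 6.9 eV.

That leaves the energy, which is what a chemist planning this step wants to see. Unless something else is named, barriers are counted from the complex of the two partners and given in electronic energy with zero-point energy, in the gas phase, at ωB97M-V/def2-TZVP//B3LYP-D3(BJ)/def2-SVP. The step as a whole comes to a -7.2 kcal/mol reaction energy in electronic energy with zero-point energy between the minima at the two ends of the path at ωB97M-V/def2-TZVP//B3LYP-D3(BJ)/def2-SVP in the gas phase. Bending the two molecules into shape is the bill to look at next. The electronic distortion energy of partner A at B3LYP-D3(BJ)/def2-SVP in the gas phase, 24.8 kcal/mol, is larger than that of partner B, 13.4 kcal/mol. Set against the attraction between them, the account closes like this: the 24.8 kcal/mol of electronic energy to distort partner A, the 13.4 kcal/mol of electronic energy to distort partner B and the electronic interaction energy of -20.4 kcal/mol between them add up to the barrier of 17.8 kcal/mol in electronic energy above the separated molecules at B3LYP-D3(BJ)/def2-SVP in the gas phase. The main figure for the step is a barrier that comes to 28.7 kcal/mol in electronic energy with zero-point energy above the complex of the two partners at ωB97M-V/def2-TZVP//B3LYP-D3(BJ)/def2-SVP in the gas phase. The blind forecast of 23.0 kcal/mol for the barrier in electronic energy with zero-point energy above the complex of the two partners at ωB97M-V/def2-TZVP//B3LYP-D3(BJ)/def2-SVP in the gas phase lies 5.7 kcal/mol under the calculated value.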